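In `C[C:1]1=[CH:5][CH:4]=[CH:9]CC1.C[C:6]#[C:7]C#N>>C[C@:1]12CC[C@H:9]([CH:4]=[CH:5]1)[C:7](C#N)=[C:6]2C`, two bonds have to be made: C1-C6 and C9-C7.

The step drawn here, read from left to right, is a Diels-Alder reaction with an alkyne as the dienophile.

What are the two molecules on the left? The diene `C[C:1]1=[CH:5][CH:4]=[CH:9]CC1` is a six-membered ring with a methyl group on C1; its two double bonds, C1-C5 and C4-C9, are joined through C5-C4. The dienophile `C[C:6]#[C:7]C#N` is a four-carbon nitrile whose triple bond is C6-C7.

Which bonds are lost? No bond is lost outright. Among the drawn bonds, C1-C5 drops to a single bond, C4-C9 drops to a single bond, C5-C4 rises to a double bond, and C6-C7 drops to a double bond.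

What sits at the reacting atoms? C1 carries the methyl group and C9 a hydrogen; C6 carries a methyl group and C7 the cyano group. The new bond C1-C6 joins the two methyl-bearing carbons, and the new bond C9-C7 joins the hydrogen-bearing carbon to the cyano-bearing one.

What stands on the right? The product `C[C:6]1=[C:7](C#N)[C@H:9]2[CH:4]=[CH:5][C@:1]1(C)CC2` is one bicyclic molecule. C1 and C9 are its bridgeheads, linked by three bridges of two carbons each: C5-C4, C6-C7 and the two methylene groups of the former diene ring.

Each reaction energy is the difference between the separate, relaxed molecules of the two sides: what the product side has, less what the reactant side has; a single level serves throughout, B3LYP-D3(BJ)/def2-SVP in the gas phase, for geometries and harmonic frequencies too; the class is one in which two molecules become one; 298.15 K, every species an ideal gas at 1 atm. For this step the calculation gives a reaction energy of -48.5 kcal/mol in electronic energy and of -30.4 kcal/mol in free energy: its correction is +18.1 kcal/mol. The entropy term alone comes to +14.9 kcal/mol: the product is one molecule where two moved and turned freely, and that motion is now vibration; the remaining +3.2 kcal/mol of the correction comes from zero-point energy and thermal enthalpy. Across all classes, over 22,021 computed steps in which two molecules become one (none larger than 28 non-hydrogen atoms), the corrections have their median at +18.1 kcal/mol; +16.1 kcal/mol to +19.7 kcal/mol holds four in five; so a step of no known class is estimated by its electronic reaction energy plus 18.1 kcal/mol, with 2.0 kcal/mol as the margin. That count is mostly of cycloadditions, though, and a whole class of any kind can lie outside its margin, often at about 15 kcal/mol. Counting this class alone, 121 steps give a median correction of +16.6 kcal/mol, four in five between +15.6 kcal/mol and +19.0 kcal/mol; the step told here stands inside that range. On a further step of the class the estimate of the reaction energy in free energy is its electronic reaction energy plus 16.6 kcal/mol, give or take 2.4 kcal/mol, that range's farthest reach from its median; it is the correction's spread that the margin measures: how accurate the reaction energy is at this level is another matter. On this step the rule by the count of molecules gives -30.4 kcal/mol, which is the computed value to the tenth. The class's rule on this step: -48.5 kcal/mol plus 16.6 kcal/mol gives -31.9 kcal/mol, 1.5 kcal/mol from the computed -30.4 kcal/mol, inside the class's margin of 2.4 kcal/mol; on this step the rule by the count of molecules is the closer of the two.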